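Start with the groups on the reacting atoms of this reaction: `CC(C)C[C:1]([C:10](C)=[O:4])=[C:8]=[O:3].CO[C:7]#[CH:2]>>CO[c:7]1[o:4][c:10](C)[c:1](CC(C)C)[c:8](=[O:3])[cH:2]1`. The step drawn here, read from left to right, is a [4+2] cycloaddition of an alpha-oxoketene with an alkyne to a 4H-pyran-4-one. What do you see in `C[C:10](=[O:4])[C:1](=[C:8]=[O:3])CC(C)C`? C1 carries an isobutyl group and is double-bonded to the ketene carbon C8, which bears O3. Next to C1 stands C10, the carbonyl carbon of an acetyl group, with its methyl group and O4. Now the alkyne, `[CH:2]#[C:7]OC`: a methoxy group sits on C7, and one hydrogen sits on the terminal carbon C2. Which bonds must form? You need two, O4-C7 and C8-C2, and they close the six-membered ring of `CO[c:7]1[cH:2][c:8](=[O:3])[c:1](CC(C)C)[c:10](C)[o:4]1`. What happens to the bonds already there? O4-C10 drops to a single bond, and C1-C8 drops to a single bond as well. C10-C1 rises to a double bond. C7-C2, a triple bond in the alkyne, drops to a double bond. One level serves throughout, B3LYP-D3(BJ)/def2-SVP, and the energies are electronic; as its zero a barrier has the separated molecules; a solvent model enters by single points alone, on the geometries optimised in the gas phase. The barrier of this step is 7.2 kcal/mol in the gas phase, 8.6 kcal/mol in a conductor-like polarizable continuum model of toluene; the shift with the change of medium is +1.4 kcal/mol. Among the steps counted for the class, 277 in all, this change of medium moves the barrier by +1.4 kcal/mol in the median; +0.8 kcal/mol to +1.8 kcal/mol covers eight of ten steps; this step, itself counted, lies within that span. As for a further step of this class, its barrier in the gas phase plus 1.4 kcal/mol stands for the one in the conductor-like model of toluene, the margin being 0.6 kcal/mol, the farthest that the span runs from its median; what the margin covers is the shift's spread among the counted steps, not a model's error. Put to this step, the rule gives 7.2 kcal/mol plus 1.4 kcal/mol, or 8.6 kcal/mol: to the tenth the barrier computed in the conductor-like model of toluene; the barrier in the gas phase, left as it is, lies 1.4 kcal/mol from the value computed in the conductor-like model of toluene.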